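On the four computed paths open to `COc1ccco1` and `C/N=C/C1OCCO1`, which bonds form, what barrier does each path show, and what goes with that barrier?

All four paths start from the same two molecules, here with their reacting atoms labelled: `CO[c:5]1o[cH:2][cH:8][cH:6]1` and `C/[N:7]=[CH:1]/C1OCCO1`. In the five-membered ring, C5 carries the methoxy group and is bonded to the ring oxygen, C2 is the other carbon bonded to that oxygen, and C8 and C6 lie between them. The other molecule has a double bond between C1, which carries the dioxolane ring, and N7, which carries the methyl group.

Two bonds form on every path, one at C2 and one at C5. The meta paths join C2 to C1 and C5 to N7, as drawn here for endo meta: `CO[c:5]1o[cH:2][cH:8][cH:6]1.C/[N:7]=[CH:1]/C1OCCO1>>CO[C@:5]12O[C@H:2]([CH:8]=[CH:6]1)[C@H:1](C1OCCO1)[N:7]2C`. The ortho paths join C5 to C1 and C2 to N7, as drawn here for exo ortho: `CO[c:5]1o[cH:2][cH:8][cH:6]1.C/[N:7]=[CH:1]/C1OCCO1>>CO[C@:5]12O[C@H:2]([CH:8]=[CH:6]1)[N:7](C)[C@H:1]2C1OCCO1`. Each of these two ways of joining comes in an endo and an exo form, which gives the four members. The endo meta product is `CO[C@@:5]12[CH:6]=[CH:8][C@@H:2](O1)[C@H:1](C1OCCO1)[N:7]2C`, and the exo meta product is `CO[C@:5]12[CH:6]=[CH:8][C@H:2](O1)[C@H:1](C1OCCO1)[N:7]2C`. On every path C8-C6 rises to a double bond, C2-C8 drops to a single bond, C6-C5 drops to a single bond and C1-N7 drops to a single bond. At each transition state the reacting atoms form a ring of six atoms.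

Bond orders are Wiberg bond orders in the IAO basis and charges are IAO charges, at B3LYP-D3(BJ)/def2-SVP. How far have the two new bonds come at each transition state? What barrier does each path have? Which quantity goes with the barrier?

Along the endo meta path the optimised transition state has lengths of 1.85 Å for C2-C1 and 2.31 Å for C5-N7 at the transition state of the endo meta path. C2-C1 is further along than C5-N7 at the transition state of the endo meta path. The transition state of the exo ortho path has lengths of 2.08 Å for C5-C1 and 1.98 Å for C2-N7 at the transition state of the exo ortho path. C2-N7 and C5-C1 are about equally far along at the transition state of the exo ortho path. The exo meta path comes to lengths of 1.98 Å for C2-C1 and 2.12 Å for C5-N7 at the transition state of the exo meta path. The endo ortho path comes to lengths of 1.98 Å for C5-C1 and 2.13 Å for C2-N7 at the transition state of the endo ortho path. What of the position of each transition state along its path? The transition state is central in all four paths.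

What heights do these four transition states reach? The setting, unless another is named: electronic energy, ωB97M-V/def2-TZVP//B3LYP-D3(BJ)/def2-SVP, the gas phase, with a barrier measured from the separated molecules. Computed over the four paths, in rising order of the barrier in electronic energy above the separated molecules at ωB97M-V/def2-TZVP//B3LYP-D3(BJ)/def2-SVP in the gas phase: the exo meta path, 17.8 kcal/mol; the endo meta path, 23.1 kcal/mol; the exo ortho path, 26.8 kcal/mol, and the endo ortho path, 27.3 kcal/mol, about the same. Within the meta pair, the barrier in electronic energy above the separated molecules at ωB97M-V/def2-TZVP//B3LYP-D3(BJ)/def2-SVP in the gas phase of the exo meta path lies 5.3 kcal/mol below that of the endo meta path. Between the two exo paths, the barrier in electronic energy above the separated molecules at ωB97M-V/def2-TZVP//B3LYP-D3(BJ)/def2-SVP in the gas phase of the exo meta path lies 9.0 kcal/mol below that of the exo ortho path. The exo meta path is favoured over the endo meta path, of the paths computed.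

What charge does C1 carry at each transition state? In rising order of the charge on C1 at the transition state: the exo ortho path, -0.08 e, and the endo ortho path, -0.06 e, about the same; the endo meta path, -0.02 e, and the exo meta path, -0.01 e, about the same. Does the charge on C1 go along with the barrier?

Among the four paths, in every pair that differs in both, the lower barrier in electronic energy above the separated molecules at ωB97M-V/def2-TZVP//B3LYP-D3(BJ)/def2-SVP in the gas phase goes with the less negative charge on C1 at the transition state; in one further pair the barrier differs though that charge does not.

The two ring carbons that take up the new bonds carry charges as well. The endo meta transition state has 0.04 e on C2 at the transition state of the endo meta path and 0.42 e on C5. The exo ortho transition state has 0.37 e on C5 at the transition state of the exo ortho path and 0.10 e on C2. The exo meta transition state has 0.03 e on C2 at the transition state of the exo meta path and 0.43 e on C5. The endo ortho transition state has 0.36 e on C5 at the transition state of the endo ortho path and 0.09 e on C2.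

Then come the products: in rising order of the reaction energy in electronic energy between the separate, relaxed molecules of the two sides at ωB97M-V/def2-TZVP//B3LYP-D3(BJ)/def2-SVP in the gas phase: the exo meta path, -14.1 kcal/mol; the endo meta path, -10.3 kcal/mol; the exo ortho path, -7.9 kcal/mol, and the endo ortho path, -7.5 kcal/mol, about the same. Does the reaction energy go along with the barrier here?

Among the four paths, in every pair that differs in both, the lower barrier in electronic energy above the separated molecules at ωB97M-V/def2-TZVP//B3LYP-D3(BJ)/def2-SVP in the gas phase goes with the lower reaction energy between the separate, relaxed molecules of the two sides.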